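The question set is to trace this reaction from its structures to its barrier and its reaction energy: `Brc1ccc([C:6]#[N+:8][CH2-:9])cc1.CN(C)[C:1]#[N:4]>>CN(C)[C:1]1=[N:4][CH2:9][N:8]=[C:6]1c1ccc(Br)cc1`. On the left, C6 carries a bromophenyl ring with the bromine para to C6, and C6 is triply bonded to N8. N8 bears the positive formal charge and is joined to C9, a methylene end that bears the negative formal charge. In the partner, C1 carries the dimethylamino group through its nitrogen and is triply bonded to N4, an end nitrogen with nothing else on it. Two bonds form, C6-C1 and C9-N4. C6-C1 links the carbon bearing the bromophenyl ring to the carbon bearing the dimethylamino group, and C9-N4 links the methylene end to the end nitrogen. C1-N4 and C6-N8 are each drawn triple on the left and double on the right. The product `CN(C)[C:1]1=[N:4][CH2:9][N:8]=[C:6]1c1ccc(Br)cc1` holds a ring of five atoms and carries no formal charges. In it, C1 keeps the dimethylamino group, C6 keeps the bromophenyl ring, and C9 stands as the methylene between N4 and N8.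

The step drawn here, read from left to right, is a 1,3-dipolar cycloaddition of a nitrile ylide to a cyano group.

What follows is electronic energy at B3LYP-D3(BJ)/def2-SVP in the gas phase, with each barrier counted from the complex of the two partners, wherever nothing else is named. By bond order is meant the Wiberg bond order in the IAO basis, by charge the IAO charge. The pairs to watch in the calculation are C6 with C1 and C9 with N4: at 3% of the stretch of the path in which the bonds change, the electronic energy at B3LYP-D3(BJ)/def2-SVP in the gas phase is 12.2 kcal/mol above the complex of the two partners, with C6-C1 at 2.71 Å (bond order 0.06), C9-N4 at 2.50 Å (0.06).

How high is the barrier? The calculation finds a 19.3 kcal/mol barrier at B3LYP-D3(BJ)/def2-SVP in the gas phase, in electronic energy, above the complex of the two partners, beside an 18.5 kcal/mol barrier at ωB97M-V/def2-TZVP//B3LYP-D3(BJ)/def2-SVP in the gas phase, in electronic energy, above the complex of the two partners.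

Where does the transition state lie? On the computed path, 30% of the stretch of the path in which the bonds change lies before the transition state. For C6-C1 and C9-N4, at the transition state the two forming bonds stand, on average, at 27% of their change in bond order; under 40% counts as early and over 60% as late, so it is early; the per cent of the stretch measures something else, the place on the way. Along the path the bonds change in one stage.

How far have the two forming bonds C6-C1 and C9-N4 come further along the path? In the computed structures, at 50% of the stretch of the path in which the bonds change, the electronic energy at B3LYP-D3(BJ)/def2-SVP in the gas phase is 10.2 kcal/mol above the complex of the two partners, with C6-C1 at 2.23 Å (bond order 0.47), C9-N4 at 1.81 Å (0.68). The path goes on beyond the point at 50% of that stretch: the energy there is still 67.5 kcal/mol above the minimum at the product end of the path. In the calculation the whole step has a -57.3 kcal/mol reaction energy at B3LYP-D3(BJ)/def2-SVP in the gas phase, in electronic energy, between the minima at the two ends of the path.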